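`CC(C)(C)[C:2]1=[CH:1][C@@H:8]2[CH:5]=[CH:11][C@H:9]1[C:10](=O)[O:6]2`

Notes on the bridged lactone. The tert-butyl group sits on C2, and C2 is joined to C9, one of the two bridgeheads. C9 also carries C10, the carbonyl carbon of the bridge, while the other bridgehead, C8, carries the ring oxygen O6. C2-C1 and C11-C5 are drawn double. The drawn molecule has a six-membered all-carbon ring, spanned by a two-atom lactone bridge.

As drawn: `CC(C)(C)[C:2]1=[CH:1][C@@H:8]2[CH:5]=[CH:11][C@H:9]1[C:10](=O)[O:6]2>>O=[C:10]=[O:6].CC(C)(C)[c:2]1[cH:9][cH:11][cH:5][cH:8][cH:1]1`

As drawn, from left to right, this step is a retro-Diels-Alder loss of carbon dioxide from the bicyclic adduct of a 2-pyrone and an alkyne.

Two bonds break, C9-C10 and C8-O6. The bridge leaves as carbon dioxide, and the six ring carbons end up as a benzene ring carrying the tert-butyl group.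

From the structures one would expect both bonds to break through a single transition state, with no intermediate. The forecaster reasoned that a benzene ring plus carbon dioxide should release a lot of energy, so the transition state should sit early. The forecaster judged C8-O6 to be the polar and weaker bond. Stretching it should push electron density onto O6 and leave cation-like character spread over the ring side. The tert-butyl group on C2 should help stabilize that character. Stretching C9-C10 would instead put negative charge on C9 and acylium character on C10, and the forecaster thought that less favorable. So C8-O6 was expected to run ahead of C9-C10 within the same stage. The forecaster also expected the gain of the benzene ring to lower the barrier relative to a simple retro-cycloaddition.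

Now along the path. Unless something else is named, an energy here is an electronic energy at B3LYP-D3(BJ)/def2-SVP in the gas phase, and a barrier is counted from the minimum at the reactant end of the path. By bond order is meant the Wiberg bond order in the IAO basis, by charge the IAO charge.

Watch C9-C10 and C8-O6: 2% into the stretch of the path in which the bonds change, the electronic energy at B3LYP-D3(BJ)/def2-SVP in the gas phase stands at 3.7 kcal/mol above the minimum at the reactant end of the path; C9-C10 is 1.56 Å long (bond order 0.88), C8-O6 is 1.59 Å long (0.81).

Where does the transition state lie? The transition state lies at 35% of the stretch of the path in which the bonds change. The blind forecast that the transition state would be early holds: judged by how far the bond changes have come at the transition state, 38% on average (under 40% early, over 60% late), the transition state is early; the per cent of the stretch says where it lies on the way, which is another measure.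

How high is the climb? The calculation gives a barrier in electronic energy above the minimum at the reactant end of the path at ωB97M-V/def2-TZVP//B3LYP-D3(BJ)/def2-SVP in the gas phase that comes to 18.8 kcal/mol. Beside it stands a barrier in electronic energy above the minimum at the reactant end of the path at B3LYP-D3(BJ)/def2-SVP in the gas phase that comes to 13.8 kcal/mol. The blind forecast of 24.0 kcal/mol for the barrier in electronic energy above the minimum at the reactant end of the path at B3LYP-D3(BJ)/def2-SVP in the gas phase came out 10.2 kcal/mol too high.

Do the two bonds change together or one after the other? The blind forecast that C8-O6 would change before C9-C10 along the path holds: along the path C8-O6 changes before C9-C10. In numbers, C8-O6 reaches half of its change at 34% of the stretch of the path in which the bonds change, and C9-C10 reaches half of its change at 52% of that stretch.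

Stages next. The blind forecast that the path would run in one stage holds: along the path the bonds change in one stage.

Back to C9-C10 and C8-O6: 95% into the stretch of the path in which the bonds change, the electronic energy at B3LYP-D3(BJ)/def2-SVP in the gas phase stands at 22.6 kcal/mol below the minimum at the reactant end of the path; C9-C10 is 2.33 Å long (bond order 0.10), C8-O6 is 2.39 Å long (0.02).

The point at 95% of that stretch is not the path's end: its energy stands 27.4 kcal/mol above the minimum at the product end of the path. Overall the step has a reaction energy in electronic energy between the minima at the two ends of the path at B3LYP-D3(BJ)/def2-SVP in the gas phase that comes to -50.0 kcal/mol.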